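The reactant `C[c:1]1[n:5][n:6][n:3](-c2ccc(C(=O)C(F)(F)F)cc2)[n:7]1` is a five-membered ring of one carbon and four nitrogens. A methyl group stands on C1. A benzene ring stands on N3, and it bears a trifluoroacetyl group at the position opposite that nitrogen. C1 and N3 are both neighbours of N7, while N5 and N6 complete the ring on the other side, with N5 next to C1 and N6 next to N3. As drawn with labels, the change is `C[c:1]1[n:5][n:6][n:3](-c2ccc(C(=O)C(F)(F)F)cc2)[n:7]1>>C[C:1]#[N+:7][N-:3]c1ccc(C(=O)C(F)(F)F)cc1.[N:5]#[N:6]`. As drawn, from left to right, this step is a loss of dinitrogen from a 2,5-disubstituted tetrazole to a nitrile imine. The bonds C1-N5 and N3-N6 break, and N5 and N6 leave as `N#N`. The other product, `C[C:1]#[N+:7][N-:3]c1ccc(C(=O)C(F)(F)F)cc1`, keeps the methyl group on C1 and the aryl group on N3. It is drawn with a triple bond between C1 and N7, a formal positive charge on N7 and a formal negative charge on N3.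

How high does the saddle point between these structures stand above the reactant? What becomes of that figure as one kind of energy gives way to the next? And where does the path end, relative to its start?

These questions need a convention: unless something else is named, an energy here is an electronic energy at ωB97M-V/def2-TZVP on geometries from B3LYP-D3(BJ)/def2-SVP in the gas phase, and a barrier is counted from the reactant at its lowest located minimum. The calculation gives a barrier in electronic energy above the reactant at its lowest located minimum at ωB97M-V/def2-TZVP//B3LYP-D3(BJ)/def2-SVP in the gas phase that comes to 44.1 kcal/mol. Zero-point energy comes in next, and the saddle point has a barrier in electronic energy with zero-point energy above the reactant at its lowest located minimum at ωB97M-V/def2-TZVP//B3LYP-D3(BJ)/def2-SVP in the gas phase that comes to 40.5 kcal/mol. Enthalpy is the following kind, with a barrier in enthalpy above the reactant at its lowest located minimum at ωB97M-V/def2-TZVP//B3LYP-D3(BJ)/def2-SVP in the gas phase that comes to 41.2 kcal/mol. Free energy comes after that, and the step has a barrier in free energy (harmonic, 1 atm) above the reactant at its lowest located minimum at ωB97M-V/def2-TZVP//B3LYP-D3(BJ)/def2-SVP in the gas phase that comes to 39.9 kcal/mol. As a shift, going from electronic energy to free energy (harmonic, 1 atm) at B3LYP-D3(BJ)/def2-SVP in the gas phase lowers the barrier, counted from the reactant at its lowest located minimum, by 4.2 kcal/mol.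

The treatment of low modes after Grimme gives each vibration an entropy between that of a harmonic oscillator and that of a free rotor, closer to the rotor the softer the vibration, and it leaves zero-point energy and enthalpy harmonic. With that treatment, the step has a barrier in free energy (low modes after Grimme, 1 atm) above the reactant at its lowest located minimum at ωB97M-V/def2-TZVP//B3LYP-D3(BJ)/def2-SVP in the gas phase that comes to 39.9 kcal/mol.

The standard state remains. Harmonic free energy at the other standard state stands at a barrier in free energy (harmonic, 1 M) above the reactant at its lowest located minimum at ωB97M-V/def2-TZVP//B3LYP-D3(BJ)/def2-SVP in the gas phase that comes to 39.9 kcal/mol. Low modes after Grimme at that standard state come with a barrier in free energy (low modes after Grimme, 1 M) above the reactant at its lowest located minimum at ωB97M-V/def2-TZVP//B3LYP-D3(BJ)/def2-SVP in the gas phase that comes to 39.9 kcal/mol.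

Where does the path lead? The step has a reaction energy in electronic energy between the minima at the two ends of the path at B3LYP-D3(BJ)/def2-SVP in the gas phase that comes to 14.8 kcal/mol. The step shows a reaction energy in electronic energy between the minima at the two ends of the path at ωB97M-V/def2-TZVP//B3LYP-D3(BJ)/def2-SVP in the gas phase that comes to 16.3 kcal/mol.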